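`Fc1cc(F)cc([S@@:1]([S:5][CH3:4])=[O:9])c1`

Start with what is drawn on S1 in `Fc1cc(F)cc([S@@:1]([S:5][CH3:4])=[O:9])c1`. What sits there? Three things: a phenyl ring with two fluorine atoms on it, the oxygen O9 on a double bond, and a second sulfur, S5. And what sits on S5? Only the methyl group with its carbon C4, and one of the hydrogens on that carbon will be called H4.

Here is the whole reaction as drawn: `Fc1cc(F)cc([S@@:1]([S:5][CH3:4])=[O:9])c1>>[CH2:4]=[S:5].Fc1cc(F)cc([S:1][OH:9])c1`.

Now compare the two sides. Where has H4 gone? H4-C4 breaks and H4-O9 forms, and the hydrogen ends up on the oxygen. S5-S1 breaks as well, and C4-S5 rises to a double bond. On the right you find two separate molecules, `C=S` and `[OH:9][S:1]c1cc(F)cc(F)c1`. In the second of these, S1 still carries its ring and holds O9 by a single bond.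

The step drawn here, read from left to right, is a syn elimination of a thiosulfinate over five centres, giving a thiocarbonyl compound and a sulfenic acid.

The saddle point and the minima on both sides were optimised at B3LYP-D3(BJ)/def2-SVP in gas phase, and every other level here is a single point on those geometries. What is open? How high is the barrier at each level, how far apart do the levels put it, and what energy separates the two sides? Unless the sentence names something else, read every energy as electronic energy at B3LYP-D3(BJ)/def2-SVP in the gas phase and every barrier as measured from the reactant at its lowest located minimum.

You take the shifts first, each counted from the geometry's own level. Two levels keep the basis set of the geometry. With the first of them, from B3LYP-D3(BJ)/def2-SVP to B3LYP/def2-SVP//B3LYP-D3(BJ)/def2-SVP the barrier, counted from the reactant at its lowest located minimum, moves by 1.0 kcal/mol: the two values count as about the same; both barriers are in electronic energy in the gas phase. With the second, from B3LYP-D3(BJ)/def2-SVP to ωB97X-D/def2-SVP//B3LYP-D3(BJ)/def2-SVP the barrier, counted from the reactant at its lowest located minimum, rises by 3.4 kcal/mol; both barriers are in electronic energy in the gas phase. Now take that second functional on another basis set: from B3LYP-D3(BJ)/def2-SVP to ωB97X-D/def2-TZVP//B3LYP-D3(BJ)/def2-SVP the barrier, counted from the reactant at its lowest located minimum, rises by 12.4 kcal/mol; both barriers are in electronic energy in the gas phase. Two further levels remain. For the first of them, from B3LYP-D3(BJ)/def2-SVP to M06-2X/6-311+G(d,p)//B3LYP-D3(BJ)/def2-SVP the barrier, counted from the reactant at its lowest located minimum, rises by 4.1 kcal/mol; both barriers are in electronic energy in the gas phase. For the second, from B3LYP-D3(BJ)/def2-SVP to ωB97M-V/def2-TZVP//B3LYP-D3(BJ)/def2-SVP the barrier, counted from the reactant at its lowest located minimum, rises by 11.8 kcal/mol; both barriers are in electronic energy in the gas phase.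

Now for the barriers themselves, in that same order. The geometry's own level stands as the reference, with a barrier that comes to 18.0 kcal/mol above the reactant at its lowest located minimum, in electronic energy at B3LYP-D3(BJ)/def2-SVP in the gas phase. With the first single point comes a barrier that comes to 17.0 kcal/mol above the reactant at its lowest located minimum, in electronic energy at B3LYP/def2-SVP//B3LYP-D3(BJ)/def2-SVP in the gas phase. The second brings a barrier that comes to 21.4 kcal/mol above the reactant at its lowest located minimum, in electronic energy at ωB97X-D/def2-SVP//B3LYP-D3(BJ)/def2-SVP in the gas phase. Then you have a barrier that comes to 30.4 kcal/mol above the reactant at its lowest located minimum, in electronic energy at ωB97X-D/def2-TZVP//B3LYP-D3(BJ)/def2-SVP in the gas phase. Next stands a barrier that comes to 22.1 kcal/mol above the reactant at its lowest located minimum, in electronic energy at M06-2X/6-311+G(d,p)//B3LYP-D3(BJ)/def2-SVP in the gas phase. The series closes with a barrier that comes to 29.8 kcal/mol above the reactant at its lowest located minimum, in electronic energy at ωB97M-V/def2-TZVP//B3LYP-D3(BJ)/def2-SVP in the gas phase.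

And the two sides of the reaction, away from the saddle point? In the same order, you begin with a reaction energy of 19.7 kcal/mol between the separate, relaxed molecules of the two sides, in electronic energy at B3LYP-D3(BJ)/def2-SVP in the gas phase. Then comes a reaction energy of 12.7 kcal/mol between the separate, relaxed molecules of the two sides, in electronic energy at B3LYP/def2-SVP//B3LYP-D3(BJ)/def2-SVP in the gas phase. Next stands a reaction energy of 16.5 kcal/mol between the separate, relaxed molecules of the two sides, in electronic energy at ωB97X-D/def2-SVP//B3LYP-D3(BJ)/def2-SVP in the gas phase. Then you have a reaction energy of 26.2 kcal/mol between the separate, relaxed molecules of the two sides, in electronic energy at ωB97X-D/def2-TZVP//B3LYP-D3(BJ)/def2-SVP in the gas phase. Beside it you place a reaction energy of 14.5 kcal/mol between the separate, relaxed molecules of the two sides, in electronic energy at M06-2X/6-311+G(d,p)//B3LYP-D3(BJ)/def2-SVP in the gas phase. The series ends with a reaction energy of 25.2 kcal/mol between the separate, relaxed molecules of the two sides, in electronic energy at ωB97M-V/def2-TZVP//B3LYP-D3(BJ)/def2-SVP in the gas phase.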